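The groups beside the reacting atoms can be read straight from the drawing: `COC(=O)C[C:7]#[N+:8][S-:4].O=C[CH:2]=[CH2:5]>>COC(=O)C[C:7]1=[N:8][S:4][C@H:2](C=O)[CH2:5]1`. C7 is the carbon end of a chain that runs through N8 to S4. N8 bears the formal positive charge and S4 the formal negative one. C7 carries a methylene group, and this methylene links it to the methyl ester. On the other partner, C2 carries the aldehyde group, while C5 is the unsubstituted methylene end of the double bond. As drawn, C7-C5 forms and S4-C2 forms, C5-C2 drops to a single bond, and C7-N8 drops to a double bond. The product `COC(=O)CC1=NS[C@H](C=O)C1` holds a five-membered ring.

As drawn, from left to right, this step is a 1,3-dipolar cycloaddition of a nitrile sulfide to an alkene.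

The calculation follows the s-cis form of the transition state, with the oxygen of the carbonyl group on C2 on the same side of its bond to C2 as the double bond C5-C2.

The forecaster reasoned that the dipole was a high-energy, weakly bound species and, mistakenly, that it had a reserve of distortion already present (a nitrile sulfide is linear and must bend to react). The barrier should then be low. The forecaster pictured the dipole and the alkene double bond turning into a strong carbon-sulfur bond and a strong carbon-carbon bond with a carbon-nitrogen double bond kept. A strongly downhill step should result.

Barriers are counted from the separated molecules; unless something else is named they are given in electronic energy, in the gas phase, at ωB97M-V/def2-TZVP//B3LYP-D3(BJ)/def2-SVP. The calculation gives a barrier in electronic energy above the separated molecules at ωB97M-V/def2-TZVP//B3LYP-D3(BJ)/def2-SVP in the gas phase that comes to 4.4 kcal/mol. The blind forecast of 10.0 kcal/mol for the barrier in electronic energy above the separated molecules at ωB97M-V/def2-TZVP//B3LYP-D3(BJ)/def2-SVP in the gas phase lies 5.6 kcal/mol over the calculated value.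

The next term is zero-point energy, which leads to a barrier in electronic energy with zero-point energy above the separated molecules at ωB97M-V/def2-TZVP//B3LYP-D3(BJ)/def2-SVP in the gas phase that comes to 6.1 kcal/mol. Enthalpy comes next, with a barrier in enthalpy above the separated molecules at ωB97M-V/def2-TZVP//B3LYP-D3(BJ)/def2-SVP in the gas phase that comes to 5.3 kcal/mol.

The quantity that enters a rate constant is the reversible work of carrying the starting molecules to the saddle point at fixed temperature and pressure. The harmonic treatment yields a barrier in free energy (harmonic, 1 atm) above the separated molecules at ωB97M-V/def2-TZVP//B3LYP-D3(BJ)/def2-SVP in the gas phase that comes to 19.8 kcal/mol. A separate treatment of the low modes brings a barrier in free energy (low modes after Grimme, 1 atm) above the separated molecules at ωB97M-V/def2-TZVP//B3LYP-D3(BJ)/def2-SVP in the gas phase that comes to 19.9 kcal/mol. Moving the standard state from a pressure to a concentration gives a barrier in free energy (harmonic, 1 M) above the separated molecules at ωB97M-V/def2-TZVP//B3LYP-D3(BJ)/def2-SVP in the gas phase that comes to 17.9 kcal/mol. With both choices made, the saddle point stands at a barrier in free energy (low modes after Grimme, 1 M) above the separated molecules at ωB97M-V/def2-TZVP//B3LYP-D3(BJ)/def2-SVP in the gas phase that comes to 18.0 kcal/mol.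

The step ends in the ring. The calculation reports a reaction energy in electronic energy between the separate, relaxed molecules of the two sides at ωB97M-V/def2-TZVP//B3LYP-D3(BJ)/def2-SVP in the gas phase that comes to -54.3 kcal/mol. The blind forecast of -47.0 kcal/mol for the reaction energy in electronic energy between the separate, relaxed molecules of the two sides at ωB97M-V/def2-TZVP//B3LYP-D3(BJ)/def2-SVP in the gas phase lies 7.3 kcal/mol over the calculated value. The path itself closes with a reaction energy in electronic energy between the minima at the two ends of the path at ωB97M-V/def2-TZVP//B3LYP-D3(BJ)/def2-SVP in the gas phase that comes to -46.3 kcal/mol. The same path shows a reaction energy in electronic energy between the minima at the two ends of the path at B3LYP-D3(BJ)/def2-SVP in the gas phase that comes to -36.6 kcal/mol.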